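Let us start with the bonds. In `C/[N:4]=[C:6](\C)[N:7]=[C:1]=[CH:9]C` the one bond that has to be made is C9-N4, which forms between the methyl-bearing nitrogen at one end of the chain and the terminal carbon of the cumulated unit at the other end. No bond is broken outright. What else do the drawings show? C9-C1 drops to a single bond, and C6-N4 drops to a single bond as well, while C6-N7 rises to a double bond. The product is `C[N:4]1[CH:9](C)[C-:1]=[N+:7]=[C:6]1C`, a ring in which C1 carries a formal negative charge and N7 a formal positive one. You can count the reacting atoms yourself: N4, C6, N7, C1 and C9, so at the saddle point they form a ring of five atoms.

Now to the energies, and here you need a convention. For everything I quote, the level is B3LYP-D3(BJ)/def2-SVP in the gas phase and the energies are given in electronic energy, unless something else is named; a barrier is counted from the minimum at the reactant end of the path. Keep in mind how the other values arise: the saddle point and the minima on both sides were optimised at that level alone, and every further level is a single point on those structures.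

So here are the questions for today. How much does the barrier of this ring closure move when you change the level? Which way does it move each time? Does the reaction energy move too?

Take the shifts one level after another. For the Minnesota level, going from B3LYP-D3(BJ)/def2-SVP to M06-2X/def2-TZVP//B3LYP-D3(BJ)/def2-SVP, in electronic energy in the gas phase, raises the barrier, counted from the minimum at the reactant end of the path, by 2.6 kcal/mol. And for the remaining level? There, going from B3LYP-D3(BJ)/def2-SVP to ωB97M-V/def2-TZVP//B3LYP-D3(BJ)/def2-SVP, in electronic energy in the gas phase, moves the barrier, counted from the minimum at the reactant end of the path, by 0.5 kcal/mol, which counts as about the same.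

With the shifts in hand, you can look at the barriers themselves, in the same order. The calculation finds that the barrier in electronic energy above the minimum at the reactant end of the path in the gas phase, always with the saddle point and the minima on both sides as optimised at B3LYP-D3(BJ)/def2-SVP, comes to 34.0 kcal/mol at B3LYP-D3(BJ)/def2-SVP, 36.6 kcal/mol at M06-2X/def2-TZVP and 33.5 kcal/mol at ωB97M-V/def2-TZVP.

What about the two ends of the path? At the geometry's own level the calculation gives a reaction energy of 22.2 kcal/mol in electronic energy between the minima at the two ends of the path at B3LYP-D3(BJ)/def2-SVP in the gas phase. The next level gives a reaction energy of 20.6 kcal/mol in electronic energy between the minima at the two ends of the path at M06-2X/def2-TZVP//B3LYP-D3(BJ)/def2-SVP in the gas phase. The last one gives a reaction energy of 17.3 kcal/mol in electronic energy between the minima at the two ends of the path at ωB97M-V/def2-TZVP//B3LYP-D3(BJ)/def2-SVP in the gas phase.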